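`C[C:5](=O)[C@@:4]1(C2CCCC2)[CH:2]=[CH:7][CH:3]=[CH:1]1`

The reacting centre of the starting ketone is C4, a ring carbon that bears no hydrogen: it carries an acetyl group, attached through its carbonyl carbon C5, and a cyclopentyl group. Its two ring neighbours, C1 and C2, each bear one hydrogen. The step as drawn is `C[C:5](=O)[C@@:4]1(C2CCCC2)[CH:2]=[CH:7][CH:3]=[CH:1]1>>C[C:5](=O)[C@@H:2]1[C:4](C2CCCC2)=[CH:1][CH:3]=[CH:7]1`. As drawn, from left to right, this step is a [1,5]-sigmatropic shift of an acyl group around a cyclopentadiene ring.

The ring of the reactant has five carbon atoms, one of them saturated. That saturated member is C4, and the other four carry the diene: C2-C7 and C3-C1 are the two double bonds, joined by the single bond C7-C3. Seen from C4, the two arms of the ring are alike as drawn: one runs through C2 to C7, the other through C1 to C3, and each has its double bond starting at the atom next to C4.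

Two single bonds are involved in the transfer: C5-C4 breaks and C5-C2 forms, so the acetyl group passes from C4 to a neighbouring ring carbon. The methyl group and the carbonyl oxygen stay on C5, and the cyclopentyl group stays on C4. Each ring hydrogen also stays where it is. In the same step, C2-C7 and C3-C1 each drop to a single bond, while C4-C1 and C7-C3 each rise to a double bond.

The product has a new diene running through C4, C1, C3 and C7. Its saturated ring carbon is C2, which now bears the acetyl group and its hydrogen and is a stereocentre as drawn. C4 bears the cyclopentyl group as its one substituent outside the ring.

On geometries from B3LYP-D3(BJ)/def2-SVP throughout: electronic energies in the gas phase, with barriers from the reactant at its lowest located minimum. From B3LYP-D3(BJ)/def2-SVP to B3LYP-D3(BJ)/def2-TZVP this step's barrier goes from 19.8 kcal/mol to 19.7 kcal/mol: by -0.1 kcal/mol. For that change the class's median is +0.3 kcal/mol over 60 steps computed alike; eight of ten lie between -0.4 kcal/mol and +1.1 kcal/mol; this step lies inside that span. Between B3LYP-D3(BJ)/def2-SVP and B3LYP-D3(BJ)/def2-TZVP the class's median move is small, +0.3 kcal/mol: on a next step of this class computed alike it is the allowance that counts: 0.8 kcal/mol around the barrier at B3LYP-D3(BJ)/def2-SVP with the median added, as in eight of ten or more of these steps. Held against this step: the sum, 20.1 kcal/mol, lies 0.4 kcal/mol from the barrier at B3LYP-D3(BJ)/def2-TZVP, 19.7 kcal/mol: inside the allowance.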